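In `CS[C:11]1=[C:2](C)[C@:9]2(Cl)[C:4](=O)[O:1][C@H:8]1[CH:7]=[CH:10]2>>O=[C:4]=[O:1].CS[c:11]1[cH:8][cH:7][cH:10][c:9](Cl)[c:2]1C`, the chlorine sits on C9, a carbon that is bonded as well to the carbonyl carbon C4 and to the ring carbons C2 and C10. The other reacting carbon, C8, carries one hydrogen and is bonded to the ester oxygen O1 and to the ring carbons C7 and C11. A methyl group stands on C2, next to C9, and a methylthio group stands on C11, next to C8; a double bond joins C2 to C11. On the opposite side of the ring, C7 and C10 each carry one hydrogen and share a second double bond. The reactant is one molecule: a six-membered carbon ring with two opposite ring atoms linked across by an ester group. Two bonds break in this reaction, C9-C4 and C8-O1. The carbonyl carbon C4 stays attached to O1, and O1-C4 rises to a double bond, which releases carbon dioxide. The remaining product is new in its benzene ring, where C9 now bears the chlorine as its one substituent and C8 bears its hydrogen.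

For this reaction's class there is a card (the numbers of one class's reactions, counted together), made from 47 reactions that we computed ourselves; as drawn, each is a retro-Diels-Alder loss of carbon dioxide from the bicyclic adduct of a 2-pyrone and an alkyne; without exception they start from the adduct of 2-pyrone, or a 2-pyrone with one group at position 3, 4, 5 or 6, and a disubstituted alkyne; each holds 11 to 15 non-hydrogen atoms in all. Measured from the minimum at the reactant end of the path, every barrier here is an electronic energy at ωB97M-V/def2-TZVP//B3LYP-D3(BJ)/def2-SVP in the gas phase. With 19.2 kcal/mol as their median, eight of ten of the card's barriers fall between 16.9 kcal/mol and 21.3 kcal/mol. How far the median of the others carries as an estimate, the members show: left out in turn and given it, they are missed by 1.9 kcal/mol on the mean; for 68% of them it lies within two kcal/mol. Estimated from the other members alone, this reaction's barrier is 19.3 kcal/mol. The calculation on this reaction itself puts the barrier at 18.9 kcal/mol. Of the card's barriers eight in ten fill a range, and this one lies inside it. The estimate came out 0.4 kcal/mol too high, a miss smaller than the card's mean error of 1.9 kcal/mol. At the saddle point, for C9-C4 the card's middle eight tenths run from 1.67 Å to 1.81 Å, the card's estimate is 1.73 Å, the calculated length 1.81 Å; for C8-O1 the card's middle eight tenths run from 1.88 Å to 1.96 Å, the card's estimate is 1.93 Å, the calculated length 1.89 Å.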